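Bonds to make and break, read straight off the labels in `C1COC([C:6]#[N+:3][S-:7])O1.C[C:1](C)=[N:5]C(F)(F)F>>C[C:1]1(C)[C:6](C2OCCO2)=[N:3][S:7][N:5]1C(F)(F)F`: C6-C1 and S7-N5 are the new ones on the product side. The step drawn here, read from left to right, is a 1,3-dipolar cycloaddition of a nitrile sulfide to an imine. This way round is one of two ways in which these two partners could add; calculation alone does not settle which way such partners take in an experiment.

Left side, molecule one: the nitrile sulfide `[S-:7][N+:3]#[C:6]C1OCCO1`. Its reacting chain runs C6, N3, S7. C6 is triple-bonded to N3, N3 carries a formal plus charge, and S7, at the other end of the chain, carries a formal minus charge. C6 has one more neighbour, a carbon of a five-membered ring made of three carbons and two oxygens; that ring carbon stands between the two oxygens.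

Left side, molecule two: the imine `C[C:1](C)=[N:5]C(F)(F)F`. C1 is double-bonded to N5 and carries two methyl groups. N5 carries a trifluoromethyl group.

Right side: one molecule, `C[C:1]1(C)[C:6](C2OCCO2)=[N:3][S:7][N:5]1C(F)(F)F`, with a new five-membered ring of one sulfur, two nitrogens and two carbons. Going round it: C1, C6, N3, S7, N5, and back to C1. C6-N3, a triple bond on the left, is a double bond here. C1-N5 drops to a single bond. Neither of these pairs comes apart, and each stays inside the new ring. The formal charges on N3 and S7 are gone, and the product is drawn neutral. C6 has three neighbours here: N3, C1 and the ring carbon between the two oxygens. C1 has four: its two methyl carbons, C6 and N5. S7 is bonded to two nitrogens, N3 and N5. N5 is bonded to three atoms: C1, S7 and the trifluoromethyl carbon.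

Both levels are run on one set of geometries, from B3LYP-D3(BJ)/def2-SVP; all energies are electronic energies in the gas phase; by reaction energy is meant the difference between the separate, relaxed molecules of the two sides. This step's reaction energy reads -31.1 kcal/mol at M06-2X/def2-TZVP and -36.2 kcal/mol at ωB97M-V/def2-TZVP; that is a shift of -5.1 kcal/mol. Among the 71 steps counted for this class, shifts run from -5.2 kcal/mol to -3.7 kcal/mol in eight cases of ten, with a median of -4.5 kcal/mol; this step, not one of those counted, lies inside that span. Given a further step of the class, the estimate of the reaction energy at ωB97M-V/def2-TZVP is the value at M06-2X/def2-TZVP less 4.5 kcal/mol, give or take 0.8 kcal/mol (how far that span reaches from its median); the margin is on the shift between the two levels alone, not on how accurate either level is. Worked on this step, -31.1 kcal/mol less 4.5 kcal/mol makes -35.6 kcal/mol, against -36.2 kcal/mol at ωB97M-V/def2-TZVP; the difference, 0.6 kcal/mol, is inside the margin; if the 4.5 kcal/mol is left out, the gap comes to 5.1 kcal/mol.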